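Two bonds change hands in this allyl aryl ether: `OC[c:8]1[c:10]([O:4][CH2:6][CH:7]=[CH2:3])[cH:9][cH:2][cH:12][cH:5]1>>OC[C@:8]1([CH2:3][CH:7]=[CH2:6])[C:10](=[O:4])[CH:9]=[CH:2][CH:12]=[CH:5]1`. As drawn, the starting material is a benzene ring with an allyloxy group and, on the neighbouring ring carbon, a hydroxymethyl group. The product is a cyclohexadienone whose quaternary carbon holds both the allyl and the hydroxymethyl group. C8-C3 forms and O4-C6 breaks.

In the order reactant end of the path, transition state, product end, the bonds that change have these Wiberg orders (IAO basis, at B3LYP-D3(BJ)/def2-SVP): C8-C3 0.00, 0.27, 0.92; O4-C6 0.95, 0.22, 0.00; C10-O4 1.03, 1.42, 1.73; C6-C7 1.02, 1.53, 1.96; C8-C10 1.33, 1.17, 0.95; C7-C3 1.97, 1.45, 1.03; C5-C8 1.44, 1.28, 1.01; C9-C2 1.42, 1.58, 1.72; C2-C12 1.45, 1.29, 1.14; C12-C5 1.42, 1.56, 1.80.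

O4-C6 is the link from the ether oxygen to the allyl methylene, and C8-C3 joins the ring carbon bearing the hydroxymethyl group to the terminal alkene carbon. For this pair the calculation finds that of the bonds that form or break, O4-C6, which breaks, has come furthest at the transition state, 77% of its change in bond order, and C8-C3, which forms, least, 29%.

The transition state has a single imaginary frequency of 256i cm-1; the stretching of the two forming and breaking bonds in that mode is shared about evenly: C8-C3 50%, O4-C6 50%.

Atom by atom, the IAO charge, at B3LYP-D3(BJ)/def2-SVP, in e at the reactant end of the path, the transition state, the product end: C8 -0.03, -0.03, -0.03; C10 0.19, 0.26, 0.35; O4 -0.34, -0.47, -0.43; C6 -0.04, -0.17, -0.29; C7 -0.15, -0.15, -0.11; C3 -0.28, -0.19, -0.22; C9 -0.19, -0.18, -0.19; C2 -0.13, -0.13, -0.09; C12 -0.16, -0.15, -0.16; C5 -0.13, -0.13, -0.09.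

O4 is the ether oxygen that ends up as the ketone oxygen, and C6 is the methylene attached to it, which ends up as the terminal alkene carbon of the product. In the computed charges, the two largest shifts toward negative charge among the labelled atoms on the way to the transition state are O4's and C6's: 0.13 e and 0.13 e.

About half of the shift in charge on the labelled atoms is done by the transition state.

Added up over the changing bonds that end at one atom, the Wiberg orders at the reactant end of the path, at the transition state and at the product end come to: O4 (O4-C6 and C10-O4): 1.98, 1.64, 1.73, at the transition state neither lowest nor highest by as much as 0.10; C6 (O4-C6 and C6-C7): 1.97, 1.75, 1.96, lowest at the transition state.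

For the move of the allyl group from O4 to C8, through a boat-shaped ring of six atoms at the transition state, the computed result is a barrier in electronic energy above the reactant at its lowest located minimum at ωB97M-V/def2-TZVP//B3LYP-D3(BJ)/def2-SVP in the gas phase that comes to 43.0 kcal/mol.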